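On seeing the two double bonds, the forecaster thought of a thermal cycloaddition that would close a four-membered ring holding one oxygen and one nitrogen. The drawn structures show the rest. The reaction is `O[CH:4]=[O:7].C[C:1](C)=[NH:5]>>C[C:1]1(C)[O:7][CH:4](O)[NH:5]1`. N5-C4 forms and C1-O7 forms, while C4-O7 drops to a single bond and C1-N5 drops to a single bond. C1 bears two methyl groups, C4 bears a hydroxyl group and a hydrogen, and N5 bears a hydrogen.

The forecaster reasoned that a symmetric union of two double bonds would be electronically disfavoured, so the transition state should avoid a synchronous approach. It reasoned that N5 with its lone pair would be the best nucleophilic site. The forecaster judged C4 to be electrophilic, though it thought that donation from the attached hydroxyl oxygen would damp this. In the forecaster's view O7 would be a weak nucleophile, and C1 with its two methyl groups should be only mildly electrophilic. The forecaster concluded that the nitrogen-carbon bond should run ahead of the carbon-oxygen bond. At the saddle point the nitrogen-carbon contact was expected to be fairly well formed, while the carbon-oxygen contact was expected to be still long. The forecaster argued that the small ring would be bought at the price of a stabilised acid carbonyl and an imine pi bond, so the step should be close to thermoneutral or uphill. From this the forecaster inferred that the transition state should be late. The barrier was expected to be high, because the forecaster thought that uneven polar bonding would relieve the forbidden character only in part and that the acid carbonyl would be a poor electrophile.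

Now the calculation, beginning with names: partner A is `[O:7]=[CH:4]O`, which bears C4 and O7, and partner B is `C[C:1](C)=[NH:5]`, which bears C1 and N5. At the saddle point the reacting atoms form a ring of four atoms, and the vibrational analysis there yields a single imaginary frequency of 690i cm-1. Within this motion, C1-O7 makes up 67% of the stretching of the two forming bonds in the imaginary mode.

The geometry comes next. The optimised saddle point has N5-C4 at 1.58 Å at the transition state. The forecast of 1.70 Å for N5-C4 came out 0.12 Å too long, which counts as a hit. For reference, the ring once closed has N5-C4 at 1.45 Å at the product end of the path. The other new contact of the ring appears as C1-O7 at 2.15 Å at the transition state. On that second distance, the forecast of 2.10 Å for C1-O7 came out 0.05 Å too short, which counts as a hit.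

How far have the bonds come? A convention is needed for the answer: charges are IAO charges and bond orders are Wiberg bond orders in the IAO basis, at B3LYP-D3(BJ)/def2-SVP. Among the forming bonds, the bond order of N5-C4 at the transition state, 0.77, is larger than that of C1-O7, 0.23. The two former double bonds show a bond order of 1.19 for C4-O7 at the transition state and a bond order of 1.39 for C1-N5. Expressed as progress, N5-C4 has made 76% of its change in bond order, and C1-O7 has made 25% of its change in bond order. Over both, the two forming bonds have made 50% of their change in bond order on average. As to the position of the saddle point on the path, the blind forecast that the transition state would be late does not hold: this is a central transition state.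

Charge moves between the molecules as well: partner A has taken up 0.44 e of charge at the transition state. The atom that shows this is O7, computed as O7 with a charge of -0.45 e at the reactant end of the path and O7 with a charge of -0.71 e at the transition state. The frontier orbitals point the same way, because the gap from the HOMO of partner A to the LUMO of partner B at B3LYP-D3(BJ)/def2-SVP, 8.2 eV, is larger than the gap from the HOMO of partner B to the LUMO of partner A at B3LYP-D3(BJ)/def2-SVP, 6.8 eV.

What remains is the energy, and its convention is stated once: unless something else is named, an energy here is an electronic energy at ωB97M-V/def2-TZVP on geometries from B3LYP-D3(BJ)/def2-SVP in the gas phase, and a barrier is counted from the complex of the two partners. A split of the climb from the separated molecules tells where the cost lies: the 36.8 kcal/mol of electronic energy to distort partner A, the 7.9 kcal/mol of electronic energy to distort partner B and the electronic interaction energy of 0.4 kcal/mol between them add up to the barrier of 45.1 kcal/mol in electronic energy above the separated molecules at B3LYP-D3(BJ)/def2-SVP in the gas phase. Between the two ends of the path the calculation finds a reaction energy in electronic energy between the minima at the two ends of the path at ωB97M-V/def2-TZVP//B3LYP-D3(BJ)/def2-SVP in the gas phase that comes to 13.2 kcal/mol. The climb itself is a barrier in electronic energy above the complex of the two partners at ωB97M-V/def2-TZVP//B3LYP-D3(BJ)/def2-SVP in the gas phase that comes to 49.7 kcal/mol. The blind forecast of 40.0 kcal/mol for the barrier in electronic energy above the complex of the two partners at ωB97M-V/def2-TZVP//B3LYP-D3(BJ)/def2-SVP in the gas phase came out 9.7 kcal/mol too low.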